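`COC(=O)[c:9]1[cH:7][cH:1]oc(=O)[cH:2]1.OC[C:3]#[CH:8]`

The bonds to make are C2-C8 and C1-C3, and no bond breaks outright; the reaction as drawn is `COC(=O)[c:9]1[cH:7][cH:1]oc(=O)[cH:2]1.OC[C:3]#[CH:8]>>COC(=O)[C:9]1=[CH:7][C@@H:1]2OC(=O)[C@H:2]1[CH:8]=[C:3]2CO`.

The step drawn here, read from left to right, is a Diels-Alder reaction of a 2-pyrone with an alkyne.

The pyrone `COC(=O)[c:9]1[cH:7][cH:1]oc(=O)[cH:2]1` is a six-membered ring built from C9, C7, C1, the ring oxygen, the lactone carbonyl carbon and C2. Its diene runs through C2, C9, C7 and C1, with double bonds drawn at C2-C9 and C7-C1. The two ends of that diene are the carbons that take up the new bonds. C1 carries a hydrogen and is bonded to the ring oxygen. C2 carries a hydrogen and is bonded to the lactone carbonyl carbon. C7 carries a hydrogen, and C9 carries the methyl ester group, the one substituent on the ring.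

The partner `[CH:8]#[C:3]CO` is propargyl alcohol. C8 is the terminal alkyne carbon with its hydrogen, and C3 carries the hydroxymethyl group. The pairing as drawn joins the terminal carbon C8 to C2 and the substituted carbon C3 to C1.

In the same step, C2-C9 drops to a single bond, C7-C1 drops to a single bond, and C9-C7 rises to a double bond. The triple bond C8-C3 drops to a double bond.

The product `COC(=O)[C:9]1=[CH:7][C@@H:1]2OC(=O)[C@H:2]1[CH:8]=[C:3]2CO` is bicyclic. Its new six-membered carbocycle runs through C1, C7, C9, C2, C8 and C3, and the lactone oxygen and carbonyl carbon span C1 and C2 as a two-atom bridge. C1 and C2 are now bridgehead carbons, each bearing one hydrogen. Every atom of both starting molecules is still present in this product.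

In this class two molecules meet at the saddle point; level, geometries and harmonic frequencies: B3LYP-D3(BJ)/def2-SVP; ideal gases, 298.15 K, 1 atm each; barriers count from the separated molecules. A Gibbs free energy of activation adds to the electronic barrier the changes in zero-point energy, thermal enthalpy and, times minus the temperature, entropy. This reaction's barrier: 14.1 kcal/mol in electronic energy, 28.0 kcal/mol in free energy; the correction is +13.9 kcal/mol. By itself the entropy term is +13.5 kcal/mol: two molecules that moved freely are one unit at the saddle point, and that motion is now vibration. Four in five of 157 counted reactions of the class show a correction from +12.4 kcal/mol to +14.8 kcal/mol, median +13.5 kcal/mol; here it lies inside that range. Adding 13.5 kcal/mol to the electronic barrier of each of these reactions gave the one in free energy to within 1.3 kcal/mol in at least four cases in five: the margin to keep. For this reaction the sum is 27.6 kcal/mol, the computed barrier 28.0 kcal/mol: a gap of 0.4 kcal/mol, inside the margin.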